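`O=C1CC[N+:8](=[CH2:1])[N-:3]1.FC(F)(F)c1ccc([C:6]#[CH:9])cc1`

In the addition of an alkyne to `C=[N+]1CCC(=O)[N-]1`, what changes at the barrier and at the transition state when the group on C6 of the alkyne is trimethylsilyl in one reaction and 4-(trifluoromethyl)phenyl in the other?

Start from the drawing. The 4-(trifluoromethyl)phenyl member runs `O=C1CC[N+:8](=[CH2:1])[N-:3]1.FC(F)(F)c1ccc([C:6]#[CH:9])cc1>>O=C1CC[N:8]2[CH2:1][C:6](c3ccc(C(F)(F)F)cc3)=[CH:9][N:3]12`, and the trimethylsilyl member has `C[Si](C)(C)[C:6]#[CH:9]` as its alkyne. In the ring compound, C1 is the methylene end on the cationic nitrogen N8, and N3 is the anionic nitrogen, bonded to N8 and to the carbonyl carbon. In each alkyne, C6 carries the varied group and C9 carries hydrogen. Two bonds form, C1-C6 and N3-C9. C1-N8 drops to a single bond, and C6-C9 ends as a double bond in the product. The one change sits directly on C6, an atom that gains a bond, and right next to C9, the atom that gains the other. Everything else in the two reactions is the same.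

Three things are open. How high is the barrier in each member? How do the two new bonds stand at each transition state? Where does each step end?

What follows is electronic energy at ωB97M-V/def2-TZVP on geometries from B3LYP-D3(BJ)/def2-SVP in the gas phase wherever nothing else is named, with each barrier counted from the separated molecules. For the barrier, from the trimethylsilyl member to the 4-(trifluoromethyl)phenyl member the barrier in electronic energy above the separated molecules at ωB97M-V/def2-TZVP//B3LYP-D3(BJ)/def2-SVP in the gas phase goes up by 2.0 kcal/mol, from 7.8 kcal/mol to 9.8 kcal/mol. A second pair of barrier values belongs beside these: the barrier in electronic energy above the separated molecules at B3LYP-D3(BJ)/def2-SVP in the gas phase for the trimethylsilyl member, 3.6 kcal/mol, is lower than that for the 4-(trifluoromethyl)phenyl member, 6.0 kcal/mol.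

Now to the transition states. By bond order is meant the Wiberg bond order in the IAO basis, at B3LYP-D3(BJ)/def2-SVP. The group stands on C6. The bond to ask about next is C1-C6. For this bond, the calculation finds that C1-C6 at the transition state of the trimethylsilyl member, 2.24 Å, is shorter than that bond at the transition state of the 4-(trifluoromethyl)phenyl member, 2.29 Å. The other alkyne carbon, C9, carries hydrogen and stands next to the group. Its new bond is N3-C9, and here N3-C9 at the transition state of the 4-(trifluoromethyl)phenyl member, 2.09 Å, is shorter than that bond at the transition state of the trimethylsilyl member, 2.16 Å.

How evenly do the two bonds change within each member? At the transition state of the trimethylsilyl member, C1-C6 and N3-C9 are about equally far along, and at the transition state of the 4-(trifluoromethyl)phenyl member, N3-C9 and C1-C6 are about equally far along. Set side by side, the two members are about the same in the share of its change in bond order that C1-C6 has made and the share of its change in bond order that N3-C9 has made, all at the transition state. How far along the path does the saddle point lie? In the calculation, the transition state is early in both members.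

Where does the step end, with the new ring closed? For the finished products, the reaction energy in electronic energy between the separate, relaxed molecules of the two sides at ωB97M-V/def2-TZVP//B3LYP-D3(BJ)/def2-SVP in the gas phase for the trimethylsilyl member, -53.1 kcal/mol, is higher than that for the 4-(trifluoromethyl)phenyl member, -59.7 kcal/mol.

How does the barrier go with the N3-C9 distance at the transition state?

In this pair the lower barrier in electronic energy above the separated molecules at ωB97M-V/def2-TZVP//B3LYP-D3(BJ)/def2-SVP in the gas phase goes with the longer N3-C9 distance at the transition state.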